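`C[C:1]#[CH:2].COC(=O)C[S:8][OH:4]>>COC(=O)C[S@@:8]([C:1](C)=[CH2:2])=[O:4]`

`C[C:1]#[CH:2].C1CCC([S:8][OH:4])C1>>C[C:1](=[CH2:2])[S@:8](C1CCCC1)=[O:4]`

One class holds both reactions shown: taken from left to right as drawn, either one is a syn addition of a sulfenic acid to an alkyne over five centres, giving the vinyl sulfoxide.

Single change between the two: the group on S8, a (methoxycarbonyl)methyl group in the (methoxycarbonyl)methyl member, a cyclopentyl ring in the cyclopentyl member. Left-hand side, both members: the same terminal alkyne, with a methyl group on C1 and a hydrogen on C2, plus a sulfenic acid, where S8 holds that group and O4, and O4 holds H4. Right-hand side: one molecule, the vinyl sulfoxide. Here S8 is bonded to C1, to O4 and to the group; C2 is a methylene end, and H4 is one of its two hydrogens. New on the right, in both members: C2-H4 and C1-S8. Gone: O4-H4. C2-C1 is drawn triple on the left and double on the right, and the sulfur-oxygen bond is drawn single on the left and double on the right. Where the changed group sits: directly on S8, on both sides, and S8 is an atom whose bonds change. In the (methoxycarbonyl)methyl member a methylene carbon joins S8, and the ester group stands on that carbon; in the cyclopentyl member a ring carbon joins S8.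

The four reaction energies are electronic energies, computed for the gas phase; for both members the reaction energy is taken between the separate, relaxed molecules of the two sides, right-hand side less left-hand side; the structures of reactants and products were optimised once, at B3LYP-D3(BJ)/def2-SVP, and both levels use them; reaction energies are ranked with their signs, the more negative being the lower, and not ranked at 1.0 kcal/mol or less apart. At B3LYP/def2-SVP the reaction energy of the (methoxycarbonyl)methyl member is -16.2 kcal/mol and that of the cyclopentyl member -20.1 kcal/mol; the two differ by 3.9 kcal/mol, with the cyclopentyl member the lower. The (methoxycarbonyl)methyl member has a reaction energy of -23.9 kcal/mol at B3LYP-D3(BJ)/def2-SVP, the cyclopentyl member one of -27.5 kcal/mol; the cyclopentyl member's reaction energy is the lower of the two, by 3.6 kcal/mol. The difference, the cyclopentyl member's reaction energy less the (methoxycarbonyl)methyl member's, is what a formal exchange would cost or give: the cyclopentyl member's reaction forwards together with the (methoxycarbonyl)methyl member's backwards. Between B3LYP/def2-SVP and B3LYP-D3(BJ)/def2-SVP the shifts in reaction energy are -7.7 kcal/mol for the (methoxycarbonyl)methyl member, -7.4 kcal/mol for the cyclopentyl member; the difference between the two changes by 0.3 kcal/mol, from -3.9 kcal/mol to -3.6 kcal/mol. For this class the count runs over 217 pairs, which draw on 172 reactions: a pair's difference changes by a median of 0.4 kcal/mol, against 6.9 kcal/mol for a reaction energy alone, both as sizes; in eight pairs out of ten the change is 0.9 kcal/mol or less; a lower member can be named at B3LYP/def2-SVP in 141 pairs: at B3LYP-D3(BJ)/def2-SVP the same member is lower in 129, the other in none, and the call is too close in 12; this pair was itself counted. In the case of one more pair from this class, take the difference as it stands at B3LYP/def2-SVP and use that value at B3LYP-D3(BJ)/def2-SVP: eight pairs out of ten stay within 0.9 kcal/mol; the ranking is kept in 129 of 141 ranked pairs; one reaction energy alone shifts by 6.9 kcal/mol in the median, at least double the 0.4 kcal/mol of a difference; what is measured is the change of level, not the error of either level. The rule, applied to this pair, misses by 0.3 kcal/mol, within the 0.9 kcal/mol allowed; at B3LYP/def2-SVP as at B3LYP-D3(BJ)/def2-SVP, the lower reaction energy belongs to the cyclopentyl member.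

How often such an estimate holds was counted on some computed cases of the class; for further cases it may hold less often.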